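I start with the ring as drawn, `[n:3]1[o:6][cH:1][n:8][c:2]1[OH:9]`. It is a five-membered ring with two nitrogens and one oxygen. C2 carries the hydroxyl group through O9. C2 sits between N3 and N8. N3 is joined to the ring oxygen O6. O6 is joined to C1, which bears a hydrogen, and C1 is joined to N8.

Now the product, `[N:3]([OH:9])=[C:2]=[N:8][CH:1]=[O:6]`. It is an open chain. The hydroxyl group stands on N3. C2 is doubly bonded to both of its nitrogen neighbours. C1 has become a formyl carbon with O6 as its carbonyl oxygen.

I list what that demands. O9-N3 forms. O9-C2 breaks. So the hydroxyl group moves from carbon to the neighbouring nitrogen. N3-O6 breaks, and the ring opens there. All of this happens in the same step. At the saddle point the reacting atoms form a ring of six atoms.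

The saddle point and the minima on both sides were optimised at B3LYP-D3(BJ)/def2-SVP. Every other level is a single point on those structures.

My questions are these. How high is the barrier for a step that breaks two bonds and moves a hydroxyl group? How much does that number move when the dispersion term is taken away? How much does it move at ωB97M-V/def2-TZVP?

I need a convention before any energy: what follows is electronic energy at B3LYP-D3(BJ)/def2-SVP in the gas phase wherever nothing else is named, with each barrier counted from the minimum at the reactant end of the path.

I take the shifts before the barriers. For the dispersion term, the calculation gives that at B3LYP-D3(BJ)/def2-SVP, in electronic energy, the D3(BJ) dispersion term moves the barrier, counted from the minimum at the reactant end of the path, by 0.1 kcal/mol, which counts as about the same. For the other level, the calculation gives that set against B3LYP-D3(BJ)/def2-SVP, ωB97M-V/def2-TZVP//B3LYP-D3(BJ)/def2-SVP moves the barrier, counted from the minimum at the reactant end of the path, by 0.7 kcal/mol, which counts as about the same, both in electronic energy in the gas phase.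

Now the barriers themselves, which the calculation gives as follows: keeping the structures of the saddle point and of the minima on both sides as B3LYP-D3(BJ)/def2-SVP gave them, the barrier in electronic energy above the minimum at the reactant end of the path in the gas phase is 69.3 kcal/mol at B3LYP-D3(BJ)/def2-SVP, 69.4 kcal/mol at B3LYP/def2-SVP and 70.0 kcal/mol at ωB97M-V/def2-TZVP.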